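Start at the reactant end of the path, with every bond of the ring in place, and write the whole change out: `CC(C)O[C:6]1=[CH:7][C:2](=[O:4])[C:3](=[O:9])[O:1]1>>CC(C)O[C:6]([CH:7]=[C:2]=[O:4])=[O:1].[C-:3]#[O+:9]`. The step drawn here, read from left to right, is a loss of carbon monoxide from a furan-2,3-dione to an alpha-oxoketene.

The starting material, `CC(C)O[C:6]1=[CH:7][C:2](=[O:4])[C:3](=[O:9])[O:1]1`, is a five-membered ring made of O1, C3, C2, C7 and C6. O1 is the one ring oxygen, and it joins C3 to C6. C3 and C2 are neighbours, each a carbonyl carbon: C3 holds O9 and C2 holds O4. C7 carries the one ring hydrogen and is double-bonded to C6, and C6 also carries the isopropoxy group.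

Now read across the arrow. Two bonds break, O1-C3 and C3-C2. That cuts C3 out of the ring, and C3 leaves with O9 as `[C-]#[O+]`. The four ring atoms left behind stay joined as an open chain, `CC(C)O[C:6](=[O:1])[CH:7]=[C:2]=[O:4]`. In that chain O1-C6 rises to a double bond, C7-C6 drops to a single bond and C2-C7 rises to a double bond; in the departing carbon monoxide, C3-O9 rises to a triple bond. C6 is now the carbonyl carbon of an ester, bonded to O1 and the isopropoxy oxygen. C2 is the central carbon of the ketene, double-bonded to C7 and to O4.

What the drawing leaves open is the cost of the step and the order in which the two bonds go. For the numbers that come, barriers are counted from the minimum at the reactant end of the path; unless something else is named they are given in electronic energy, in the gas phase, at B3LYP-D3(BJ)/def2-SVP, and bond orders are Wiberg bond orders in the IAO basis.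

The bonds to look at are O1-C3 and C3-C2, the two that hold C3 in the ring: at 1% of the stretch of the path in which the bonds change the electronic energy at B3LYP-D3(BJ)/def2-SVP in the gas phase is 3.8 kcal/mol above the minimum at the reactant end of the path, with O1-C3 at 1.50 Å (bond order 0.82), C3-C2 at 1.59 Å (0.85). O1-C3 joins C3 to the ring oxygen, and C3-C2 joins the two carbonyl carbons.

Do these two bonds change together or one after the other? Along the path O1-C3 changes before C3-C2. O1-C3 is half changed at 23% of the stretch of the path in which the bonds change, and C3-C2 is half changed at 46% of that stretch. Along the path the bonds change in one stage.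

Where on the path does the transition state lie? The transition state comes at 46% of the stretch of the path in which the bonds change. Judged by how far the bond changes have come, the transition state is late.

How high is that pass? The climb comes out as a barrier of 18.2 kcal/mol in electronic energy above the minimum at the reactant end of the path at B3LYP-D3(BJ)/def2-SVP in the gas phase. Next to it stands a barrier of 17.6 kcal/mol in electronic energy above the minimum at the reactant end of the path at ωB97M-V/def2-TZVP//B3LYP-D3(BJ)/def2-SVP in the gas phase.

The two bonds on C3 are again the ones to look at: at 46% of the stretch of the path in which the bonds change the electronic energy at B3LYP-D3(BJ)/def2-SVP in the gas phase is 18.2 kcal/mol above the minimum at the reactant end of the path, with O1-C3 at 2.07 Å (bond order 0.24), C3-C2 at 1.98 Å (0.43). The point at 46% of that stretch is not the path's end: its energy stands 10.9 kcal/mol above the minimum at the product end of the path. The step has a reaction energy in electronic energy between the minima at the two ends of the path at B3LYP-D3(BJ)/def2-SVP in the gas phase that comes to 7.3 kcal/mol.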